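Student's question: when this substituted pyrrole meets this fluorinated aldehyde, what separates the two ways they can add?

Let us begin with what the drawings themselves tell us. The first molecule is a ring of five atoms, four carbons and one nitrogen, and the nitrogen carries a methylsulfonyl group: `CS(=O)(=O)n1[cH:7][cH:3][cH:4][cH:9]1`. The two ring carbons bonded to that nitrogen are C7 and C9, so the sulfonyl group stands next to both of them. C3 and C4 lie between those two carbons, and each of the four ring carbons carries a hydrogen. The second molecule is the aldehyde `FC(F)[CH:8]=[O:1]`. Its carbon C8 bears a hydrogen and a difluoromethyl group, and its oxygen O1 is doubly bonded to C8.

Now put them together, as drawn: `CS(=O)(=O)n1[cH:7][cH:3][cH:4][cH:9]1.FC(F)[CH:8]=[O:1]>>CS(=O)(=O)N1[C@H:7]2[CH:3]=[CH:4][C@@H:9]1[O:1][C@@H:8]2C(F)F`. C7 bonds to C8 and C9 bonds to O1, so two bonds form, C7-C8 and C9-O1. C3-C4 rises to a double bond; C7-C3 drops to a single bond, C4-C9 drops to a single bond and C8-O1 drops to a single bond. Both paths make these same bonds, and they go by the names endo and exo, with the difluoromethyl group as the reference. The endo product is `CS(=O)(=O)N1[C@@H:9]2[CH:4]=[CH:3][C@H:7]1[C@@H:8](C(F)F)[O:1]2` and the exo product is `CS(=O)(=O)N1[C@@H:9]2[CH:4]=[CH:3][C@H:7]1[C@H:8](C(F)F)[O:1]2`; the two differ in the configuration at C8.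

What might one make of that fork from the structures alone? The forecaster reasoned that a carbonyl partner would offer no extra unsaturation on its substituent to help the endo path. The forecaster argued that the choice would come down to room and electrostatics. It reasoned that the sulfonyl group on the bridging nitrogen would be the largest obstacle. The exo transition state should force the difluoromethyl group toward that group and its oxygens, at a price in room and in fluorine-oxygen repulsion. The endo transition state should instead place the difluoromethyl group over the remaining carbon-carbon double bond. The forecaster pictured its polarized carbon-hydrogen bond leaning toward the pi cloud there, with the fluorines kept away from the sulfonyl oxygens. The forecaster expected that the endo path would have the lower barrier and that a definite gap would separate the two.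

Unless the sentence names something else, read every energy as electronic energy at ωB97M-V/def2-TZVP on geometries from B3LYP-D3(BJ)/def2-SVP in the gas phase and every barrier as measured from the separated molecules. First the order of the two paths: the blind forecast that the endo path would have the lower barrier holds: the barrier in electronic energy above the separated molecules at ωB97M-V/def2-TZVP//B3LYP-D3(BJ)/def2-SVP in the gas phase on the exo path, 23.6 kcal/mol, is higher than that on the endo path, 19.2 kcal/mol. The blind forecast of 1.5 kcal/mol for the gap by which the endo path would lie below the other, both barriers taken in electronic energy above the separated molecules at ωB97M-V/def2-TZVP//B3LYP-D3(BJ)/def2-SVP in the gas phase, came out 2.9 kcal/mol too small.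

Now let us walk each path to its transition state. On both, the reacting atoms form a ring of six atoms. Bond orders are Wiberg bond orders in the IAO basis, at B3LYP-D3(BJ)/def2-SVP. Take the two forming bonds on each path. C7-C8 is further along than C9-O1 at the endo transition state, and at the exo transition state, C7-C8 is further along than C9-O1. Set side by side, the two paths are about the same in the C7-C8 distance, the C9-O1 distance, the mean share of their change in bond order that the two forming bonds have made and the synchronicity, all at the transition state.

Back to the energies, then. The endo path is favoured over the exo path, of the paths computed, and the barrier in electronic energy above the separated molecules at ωB97M-V/def2-TZVP//B3LYP-D3(BJ)/def2-SVP in the gas phase of the endo path lies 4.4 kcal/mol below that of the exo path. Turning to the two products, the reaction energy in electronic energy between the separate, relaxed molecules of the two sides at ωB97M-V/def2-TZVP//B3LYP-D3(BJ)/def2-SVP in the gas phase on the exo path, 2.2 kcal/mol, and that on the endo path, 1.6 kcal/mol, are about the same. Finally, for the method that supplied the geometries, the barrier in electronic energy above the separated molecules at B3LYP-D3(BJ)/def2-SVP in the gas phase on the exo path, 19.8 kcal/mol, is higher than that on the endo path, 16.4 kcal/mol.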